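`C[C:8]1(C)[O:5][CH:1]=[C:9]1C(=O)C(F)(F)F>>C[C:8](C)=[C:9](C(=O)C(F)(F)F)[CH:1]=[O:5]`

`C[C:8]1(C)[O:5][CH:1]=[C:9]1c1ccccc1>>C[C:8](C)=[C:9](c1ccccc1)[CH:1]=[O:5]`

The two reactions shown share their class: either one, taken from left to right as drawn, is a four-electron ring opening of a 2H-oxete.

Same core in both, note to self: a four-membered ring of O5, C1, C9 and C8, with two methyl groups on C8 and one hydrogen on C1. That ring stands on the left-hand side of the trifluoroacetyl member and of the phenyl member alike. In it, O5 is singly bonded to C1 and to C8, C1 is double-bonded to C9, and C9 is singly bonded to C8. The right-hand side of each reaction is an open chain: C1 is now an aldehyde carbon with O5 as its carbonyl oxygen, and C9 is an alkene carbon.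

The bond changes, once for both: O5-C8 breaks, and the ring is gone on the right-hand side. O5-C1 rises to a double bond, C9-C8 rises to a double bond, and C1-C9 drops to a single bond.

One group differs. The trifluoroacetyl member has a trifluoroacetyl group, attached through its carbonyl carbon; the phenyl member has a phenyl group, attached through one ring carbon. On each side of each reaction this group sits on C9, directly on an atom whose bonds change: a ring atom on the left-hand side, a chain atom bonded to C1 and C8 on the right-hand side.

Neither kind of energy has structures of its own: structures and harmonic frequencies are those of B3LYP-D3(BJ)/def2-SVP; only the kind of energy changes; level and medium stay B3LYP-D3(BJ)/def2-SVP and the gas phase; a difference of 1.0 kcal/mol or less is too close to call; above that, the lower reaction energy is the more negative or less positive one; both reaction energies are defined alike: the difference between the reactant and the product, each at its lowest located minimum, with the left-hand side subtracted; free energy is meant at 298.15 K, with each molecule as an ideal gas at 1 atm.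

For the reaction energy in electronic energy the calculation returns -13.3 kcal/mol for the trifluoroacetyl member and -19.2 kcal/mol for the phenyl member, so that the phenyl member lies 5.9 kcal/mol lower.

In free energy, -14.7 kcal/mol is computed as the reaction energy of the trifluoroacetyl member, -20.8 kcal/mol as that of the phenyl member; the phenyl member's reaction energy is the lower of the two, by 6.1 kcal/mol.

The difference, the phenyl member's reaction energy less the trifluoroacetyl member's, is what a formal exchange would cost or give: the phenyl member's reaction forwards together with the trifluoroacetyl member's backwards.

The shifts from electronic energy to free energy are -1.4 kcal/mol (the trifluoroacetyl member) and -1.6 kcal/mol (the phenyl member); that takes the difference from -5.9 kcal/mol to -6.1 kcal/mol: a change of 0.2 kcal/mol.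

Within the class (368 counted pairs from 264 reactions), this change of the kind of energy shifts a reaction energy by 1.4 kcal/mol and the difference within a pair by 0.4 kcal/mol, median sizes; in eight pairs out of ten the difference changes by at most 0.7 kcal/mol; a lower member is named in electronic energy in 303 pairs; in free energy that member stays lower in 290, gives way in none, and the call is too close in 13; this pair was itself counted.

On a further pair from this class, estimate the difference in free energy by the one in electronic energy; eight times out of ten the two lie within 0.7 kcal/mol; the lower member stays the lower in 290 of 303 pairs that can be ranked; one reaction energy alone shifts by 1.4 kcal/mol in the median, at least double the 0.4 kcal/mol of a difference; the 0.7 kcal/mol reflects how the differences scatter, not how accurate the harmonic treatment is.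

This pair's own difference changes by 0.2 kcal/mol between the two settings, within the rule's 0.7 kcal/mol; and the phenyl member keeps the lower reaction energy from electronic energy to free energy.

How often such an estimate holds was counted on some computed cases of the class; for further cases it may hold less often.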